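Consider the reactant end of the path, before any bond has started to change. The step as drawn is `COc1ccc(/[CH:5]=[CH:4]\[O:1][CH2:3][C:7]#[CH:2])cc1>>COc1ccc([C@H:5]([CH:2]=[C:7]=[CH2:3])[CH:4]=[O:1])cc1`. The step drawn here, read from left to right, is a propargyl Claisen-type [3,3]-sigmatropic rearrangement to an allene. The reactant is an ether whose oxygen, O1, joins two different carbon fragments. On one side of O1 stands an enol ether unit: O1 is bonded to C4, C4 is double-bonded to C5, and the two substituents on this double bond, O1 on C4 and the para-methoxyphenyl group on C5, are drawn cis. On the other side stands a propargyl unit: O1 is bonded to the methylene carbon C3, C3 is bonded to C7, and C7 is triple-bonded to C2, the terminal alkyne carbon. Read along the chain, the atoms run C5, C4, O1, C3, C7, C2, and the two ends of this chain, C5 and C2, are the atoms that meet.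

C5-C2 forms, and it is the one new bond of the step. O1-C3 breaks, and it is the one bond lost. The four remaining bonds of the chain change their order: C4-O1 rises to a double bond, C5-C4 drops to a single bond, C3-C7 rises to a double bond, and C7-C2 drops to a double bond. At the saddle point these six reacting atoms form a ring.

The product reads off the same labels. O1 now stands on C4 alone, as the oxygen of an aldehyde group. C2, C7 and C3 make up the allene, with C3 as its methylene end and C7 between the other two. C5 is now a saturated carbon with four different substituents: a hydrogen, the para-methoxyphenyl group, the aldehyde carbon C4 and the allene carbon C2. It is drawn as a single stereocentre.

At the reacting atoms, C5 carries the aryl group and one hydrogen, C4 one hydrogen, C3 two hydrogens, C2 one hydrogen, and C7 none. Every hydrogen stays on its carbon between the two structures. The aryl group on C5 is the one substituent on the reacting chain apart from hydrogen, and its methoxy group stands para to C5.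

Energies are electronic, at B3LYP-D3(BJ)/def2-SVP in the gas phase, counted from the minimum at the reactant end of the path; how far a bond has come means the share made of its change in Wiberg bond order between the path's two ends. 27.1 kcal/mol is the barrier, -19.0 kcal/mol the reaction energy. The saddle point in numbers: C5-C2 2.38 Å (bond order 0.24) and O1-C3 1.93 Å (bond order 0.43). 40%: so far, on the mean, the two forming and breaking bonds have come at the saddle point; over 150 steps of the class, computed alike, the median is 39%, and the middle eight tenths run from 32% to 40%: this step lies at the upper edge of that span, within a point of its end. Halved at the median of their reaction energies, -23.1 kcal/mol, these steps show a median of 37% at the saddle points of the more downhill half and of 40% in the other half: in this class the bonds have come less far at the saddle points of the more downhill steps; this step is of the less downhill half. Its class beside two others computed alike, in the order of their median reaction energies; each gives that median and the median of how far the bonds have come at the saddle points: a 1,5-electrocyclisation of a C-vinyl nitrile ylide, 65 steps: -42.9 kcal/mol, 25%; this step's class, 150 steps: -23.1 kcal/mol, 39%; a 1,3-silyl shift of an allylsilane, 151 steps: +4.1 kcal/mol, 51%. On a next step of this step's class allow for 7 points to either side of the class's median: eight of ten or more of its steps lie within that; less far the more downhill that next step is.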